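`C[N-:6][N+:8]#[C:1]C(F)(F)F.C/[CH:5]=[CH:2]/C>>C[N:6]1[N:8]=[C:1](C(F)(F)F)[C@@H:5](C)[C@@H:2]1C`

`C[N-:6][N+:8]#[C:1]C(F)(F)F.CS(=O)(=O)/[CH:5]=[CH:2]/C>>CS(=O)(=O)[C@@H:5]1[C:1](C(F)(F)F)=[N:8][N:6](C)[C@H:2]1C`

One class holds both reactions shown: taken from left to right as drawn, either one is a 1,3-dipolar cycloaddition of a nitrile imine to an alkene.

Same in both the methyl member and the methylsulfonyl member: the left-hand side holds the nitrile imine `C[N-:6][N+:8]#[C:1]C(F)(F)F`, a chain running from the methyl group on N6 through N8 to C1, which bears a trifluoromethyl group. N6 carries the formal negative charge, N8 the formal positive one, and a triple bond joins N8 and C1. Its partner on the left-hand side is an alkene with a double bond between C5 and C2, and C2 carries a methyl group in each member.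

The right-hand side of each reaction is one molecule with a ring of five atoms: N6, N8, C1, C5 and C2. Two bonds form, C1-C5 and N6-C2, and these close the ring. C5-C2 drops to a single bond. C1-N8 goes from triple to double as drawn, and the formal charges on N6 and N8 are gone. No pair of atoms bonded on the left-hand side is parted on the right-hand side.

The one changed group sits on C5: a methyl group in the methyl member, a methylsulfonyl group, bonded through its sulfur, in the methylsulfonyl member. On the left-hand side, C5 is one end of the alkene double bond; on the right-hand side, it is the ring carbon between C1 and C2. On both sides the group stands directly on an atom whose bonds change.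

The reaction energies compared are electronic ones, for the gas phase; one definition serves both members: right-hand side less left-hand side, taken between the separate, relaxed molecules of the two sides; two reaction energies within 1.0 kcal/mol of each other are too close to call; otherwise the more negative one is named as the lower; reactants and products keep the structures optimised at B3LYP-D3(BJ)/def2-SVP, at whichever level their energy is computed.

At M06-2X/def2-TZVP the methyl member shows a reaction energy of -72.0 kcal/mol, the methylsulfonyl member one of -69.5 kcal/mol: a difference of 2.5 kcal/mol, and the methyl member lies lower.

For the reaction energy at ωB97M-V/def2-TZVP the calculation returns -75.4 kcal/mol for the methyl member and -73.1 kcal/mol for the methylsulfonyl member; the difference comes to 2.3 kcal/mol, and the lower value belongs to the methyl member.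

Run the methylsulfonyl member's reaction forwards and the methyl member's backwards, on paper: the energy of that exchange is the methylsulfonyl member's reaction energy less the methyl member's.

Between M06-2X/def2-TZVP and ωB97M-V/def2-TZVP the shifts in reaction energy are -3.4 kcal/mol for the methyl member, -3.6 kcal/mol for the methylsulfonyl member: the difference goes from +2.5 kcal/mol to +2.3 kcal/mol, a change of 0.2 kcal/mol.

For 149 pairs from 178 reactions of the class, a pair's difference changes by a median of 0.2 kcal/mol, against 3.3 kcal/mol for a reaction energy alone, both as sizes; in eight pairs out of ten the change is 0.5 kcal/mol or less; of 97 pairs with a lower member at M06-2X/def2-TZVP, that member is still the lower at ωB97M-V/def2-TZVP in 94, the other one in none, and the call is too close in 3; that count includes this pair.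

If the pair is a new one of this class, take the difference at ωB97M-V/def2-TZVP to be its value at M06-2X/def2-TZVP: within 0.5 kcal/mol of that value eight times out of ten; in 94 of the 97 ranked pairs the lower member stays the same; one reaction energy alone shifts by 3.3 kcal/mol in the median, at least double the 0.2 kcal/mol of a difference; whether either level is right in itself, these counts do not say.

Carried over unchanged, this pair's difference would be off by 0.2 kcal/mol, within the 0.5 kcal/mol allowed; the methyl member stays the lower member, at M06-2X/def2-TZVP and at ωB97M-V/def2-TZVP.

How often such an estimate holds was counted on some computed cases of the class; for further cases it may hold less often.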